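In `O=[c:3]1[o:6][n:2][c:4](-[c:5]2cccc(-c3ccc(F)cc3)c2)[o:8]1` the substituent on the ring carbon C4 is a biaryl group: C5 is the phenyl carbon joined to C4, and the same phenyl ring carries a fluorophenyl group meta to C5, with the fluorine para to the ring junction. The heterocycle itself is a five-membered ring of C3, O6, N2, C4 and O8. C3 carries an exocyclic carbonyl oxygen and stands between the two ring oxygens, O6 and O8. N2 is bound to O6 on one side and to C4 on the other. C4 is also bound to O8, so this carbon has nitrogen, oxygen and the aryl group as its three neighbours. N2-O6 is the one nitrogen-oxygen bond in the molecule.

The reaction as drawn is `O=[c:3]1[o:6][n:2][c:4](-[c:5]2cccc(-c3ccc(F)cc3)c2)[o:8]1>>O=[C:3]=[O:6].Fc1ccc(-c2ccc[c:5]([N:2]=[C:4]=[O:8])c2)cc1`. Going through the two sides atom by atom shows what has to happen. One product is carbon dioxide, built from C3, O6 and the carbonyl oxygen. The other is an aryl isocyanate, in which N2 stands between C5 and C4, and O8 is the terminal oxygen on C4. The aryl group has therefore changed its point of attachment: C5-C4 breaks and C5-N2 forms, so C5 passes from carbon to nitrogen. N2-O6 breaks and C3-O8 breaks. O6-C3 rises to a double bond, and C4-O8 rises to a double bond. The link between N2 and C4 is present on both sides, and the fluorophenyl ring stays as drawn. All of these changes belong to one step, with one saddle point between the ring and the two products.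

No structure was relaxed in a solvent: each number there rests on single points at the gas-phase geometries and is set against the gas phase; energies are electronic, at B3LYP-D3(BJ)/def2-SVP, the barrier counted from the minimum at the reactant end of the path; 0.5 kcal/mol or less counts as about the same. The calculation gives this step a barrier of 42.3 kcal/mol in the gas phase. In acetonitrile the conductor-like model lowers the barrier by 0.8 kcal/mol and SMD lowers it by 1.0 kcal/mol. In toluene the conductor-like model lowers the barrier by 0.4 kcal/mol and SMD lowers it by 0.4 kcal/mol: both count as about the same as in the gas phase. Acetonitrile and toluene leave the barrier about where the other does, 0.4 kcal/mol apart, both in the conductor-like model. By charge is meant the IAO charge. The labelled atoms are the ring carbons C3 and C4, the ring nitrogen N2, the ring oxygens O6 and O8, and the aryl carbon C5; at them C5-N2 forms, C5-C4, N2-O6 and C3-O8 break, and C4-O8 and O6-C3 rise to double bonds. Signs aside, the labelled atoms bear 0.36 e more charge at the transition state than at the reactant end of the path. Take 100 steps computed alike whose labelled atoms bear over 0.10 e more charge, signs aside, at the transition state: acetonitrile in the conductor-like model lowers the barrier in 62 of them, leaves it about the same in 21 and raises it in 17; this step is among the 62 with the lower barrier; in SMD acetonitrile lowers this step's barrier.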